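What happens to the bonds in this step, and how much does its barrier depend on the kind of calculation?

Let us start with what sits on the reacting atoms in the drawing: `C[CH2:8][O:1][C:9](C)(O)[NH:3]O>>C[C:9](O)=[O:1].C[CH2:8][NH:3]O`. The bonds that change in this step: a carbon-nitrogen bond forms, a carbon-nitrogen bond breaks, a carbon-oxygen bond breaks and a carbon-oxygen single bond becomes a double bond; the members of its class, steps that start from one molecule, drawn from two public data sets and recomputed here, share this pattern. In the steps of one class the same bonds change and the same ones share an atom; the members have at most 10 non-hydrogen atoms.

Take the atoms one at a time. The molecule `C[CH2:8][O:1][C:9](C)(O)[NH:3]O` is built around C9, a carbon with four single bonds: to a methyl group, to a hydroxyl group, to O1 and to N3. O1 is an ether oxygen that links C9 to C8, and C8 is the methylene end of an ethyl group, with two hydrogens of its own. N3 stands between C9 and a hydroxyl group and carries one hydrogen. The drawing shows no ring and no formal charge on any atom.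

Now the change, in which one molecule gives two. C8 passes from O1 across to N3: C8-O1 breaks, C8-N3 forms, and N3-C9 breaks, which takes the nitrogen away from C9. C9-O1 rises to a double bond. At the saddle point the reacting atoms C8, O1, C9 and N3 form a ring of four atoms. What is new in the products is this: O1 is now the carbonyl oxygen of acetic acid, `CC(=O)O`, and N3 now bears the ethyl group in `CCNO`.

The geometries come from B3LYP-D3(BJ)/def2-SVP; the barriers, electronic energies in the gas phase, count from the minimum at the reactant end of the path. 58.1 kcal/mol at B3LYP/def2-SVP, 56.5 kcal/mol at B3LYP-D3(BJ)/def2-SVP: this step's barrier moves by -1.6 kcal/mol between the two. In its class, 128 steps computed alike, the same change comes to -0.9 kcal/mol in the median and to between -2.0 kcal/mol and -0.4 kcal/mol in eight of ten: this step lies inside that span. A median move of -0.9 kcal/mol is less than the scatter around it: the allowance counts for more than the median; for a next step computed alike expect the barrier at B3LYP-D3(BJ)/def2-SVP within 1.1 kcal/mol of its barrier at B3LYP/def2-SVP plus the class's median: eight of ten or more of the counted steps lay inside. Two distances for this step: 1.6 kcal/mol between its barriers at B3LYP/def2-SVP and at B3LYP-D3(BJ)/def2-SVP as they stand, 0.7 kcal/mol once the median is added (57.2 kcal/mol): the latter is within the allowance. This step belongs to the 128 steps counted.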